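A: The forecaster saw the two structures, the bonds that change, the level, the medium and the question put to it. It saw no number of the calculation. This is the step as drawn: `Clc1cccc([C:6]2=[CH:7][CH:1]=[CH:2][CH2:4][S:3]2)c1>>Clc1cccc([C:6](/[CH:7]=[CH:1]\[CH:2]=[CH2:4])=[S:3])c1`.

B: What kind of step is that?

A: As drawn, from left to right, this step is a six-electron ring opening of a 2H-thiopyran, in which the bond from sulfur to the saturated ring carbon breaks, to an open-chain thiocarbonyl compound with a cis middle double bond.

B: What can anyone read off the drawing?

A: The reactant is a six-membered ring with one sulfur and one saturated carbon. S3 is bonded to C6 and to the methylene carbon C4, and C6 bears the chlorophenyl group. In the product, S3 is bonded to C6 alone and C4 is a terminal methylene. S3-C4 breaks. S3-C6 rises to a double bond, and so do C1-C7 and C4-C2. C2-C1 and C7-C6 each drop to a single bond.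

B: What did the forecaster make of the energy of the change?

A: The forecaster reasoned that thiocarbonyl groups were weak pi systems. It concluded that the open chain should lie uphill of the ring.

B: And where would that put the transition state?

A: The forecaster reasoned that an uphill step should put it on the product side, so that it would be late.

B: How would the breaking bond behave on the way there?

A: The forecaster expected S3-C4 to stretch beyond the length in an oxygen analogue because sulfur bonds were longer and softer.

B: And the height of the barrier?

A: The forecaster thought the weak pi bond being formed would push the barrier up.

B: Now to the calculation. What does the saddle point look like?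

A: The optimised saddle point has a single imaginary frequency of 277i cm-1.

B: How long is the breaking bond there?

A: The optimised structures have S3-C4 measuring 1.83 Å at the reactant end of the path and S3-C4 measuring 2.62 Å at the transition state. The forecast of 2.30 Å for S3-C4 proved 0.32 Å too short.

B: Then the energies. What is the convention?

A: For the energies, here the level is ωB97M-V/def2-TZVP//B3LYP-D3(BJ)/def2-SVP in the gas phase, energies are told in electronic energy and a barrier is measured from the minimum at the reactant end of the path, save where something else is named.

B: What separates the two ends of the path?

A: The calculation has a reaction energy of 26.4 kcal/mol at ωB97M-V/def2-TZVP//B3LYP-D3(BJ)/def2-SVP in the gas phase, in electronic energy, between the minima at the two ends of the path.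

B: Does a continuum medium matter for the climb?

A: Going from the gas phase to the SMD (solvation model based on density) continuum model of acetonitrile at B3LYP-D3(BJ)/def2-SVP, in electronic energy, moves the barrier, counted from the reactant at its lowest located minimum, by 0.1 kcal/mol: the two values count as about the same. Going from the gas phase to the SMD (solvation model based on density) continuum model of toluene at B3LYP-D3(BJ)/def2-SVP, in electronic energy, moves the barrier, counted from the reactant at its lowest located minimum, by 0.0 kcal/mol: the two values count as about the same.

B: And the height of the climb across the methods?

A: The barrier in electronic energy above the minimum at the reactant end of the path in the gas phase, always with the saddle point and the minima on both sides as optimised at B3LYP-D3(BJ)/def2-SVP, comes to 26.6 kcal/mol at B3LYP-D3(BJ)/def2-SVP, 26.2 kcal/mol at B3LYP/6-31G(d), 33.1 kcal/mol at M06-2X/def2-TZVP, 31.1 kcal/mol at PBE0-D3(BJ)/def2-SVP and 33.8 kcal/mol at ωB97M-V/def2-TZVP. The blind forecast of 32.0 kcal/mol for the barrier in electronic energy above the minimum at the reactant end of the path at ωB97M-V/def2-TZVP//B3LYP-D3(BJ)/def2-SVP in the gas phase proved 1.8 kcal/mol too low, which counts as a hit.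

B: What remains is the position of the saddle point on the path.

A: By bond order is meant the Wiberg bond order in the IAO basis, by charge the IAO charge, at B3LYP-D3(BJ)/def2-SVP.

B: What happens at the two ends of the breaking bond?

A: For the sulfur, the calculation has a charge of 0.17 e on S3 at the reactant end of the path, next a charge of -0.07 e on S3 at the transition state. The methylene carbon shows a charge of -0.32 e on C4 at the reactant end of the path, next a charge of -0.21 e on C4 at the transition state.

B: And the bonds themselves?

A: The saddle point has S3-C4 with a bond order of 0.30, S3-C6 with a bond order of 1.50 and C4-C2 with a bond order of 1.58. The same structure has C1-C7 with a bond order of 1.50, C2-C1 with a bond order of 1.31 and C7-C6 with a bond order of 1.30.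

B: Is there any break in the path, and how far has the breaking bond come?

A: Along the path the bonds change in one stage. S3-C4 has covered 75% of the way to its product bond order at the transition state. The blind forecast that the transition state would be late holds: this is a late transition state.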